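Question: which bonds have to be made and broken in `CC(=O)[C:8]1=[C:9](C)[N:6](c2ccccc2)[C:1](=[O:10])[C:4]1=[O:2]>>CC(=O)[C:8](/[C:9](C)=[N:6]/c1ccccc1)=[C:4]=[O:2].[C-:1]#[O+:10]`, and what barrier does this step carry? The step drawn here, read from left to right, is a loss of carbon monoxide from a pyrrole-2,3-dione to an imidoylketene. The bonds to break are N6-C1 and C1-C4, the two bonds that hold C1 in the ring. No bond forms between atoms that are apart in the reactant. What is made lies in the bond orders of atoms already joined: N6-C9 rises to a double bond, C4-C8 rises to a double bond, C1-O10 rises to a triple bond, and C8-C9 drops to a single bond. C4-O2 is drawn as a double bond on both sides of the arrow. The reactant `CC(=O)[C:8]1=[C:9](C)[N:6](c2ccccc2)[C:1](=[O:10])[C:4]1=[O:2]` is a single five-membered ring of N6, C1, C4, C8 and C9. N6 bears a phenyl group and is bonded to C1 and C9. C1 and C4 are neighbouring carbonyl carbons, C1 bearing O10 and C4 bearing O2. C8 bears an acetyl group, C9 bears a methyl group, and the one carbon-carbon double bond of the ring joins C8 to C9. C1 leaves with O10 on it as `[C-:1]#[O+:10]`, with a formal negative charge on C1 and a formal positive charge on O10. The other four ring atoms make up the open chain of `CC(=O)[C:8](=[C:4]=[O:2])/[C:9](C)=[N:6]/c1ccccc1`: C4 is now the central carbon of the ketene, between C8 and O2, and N6, with its phenyl group, is the imine nitrogen on C9. On geometries from B3LYP-D3(BJ)/def2-SVP throughout: electronic energies in the gas phase, with barriers from the reactant at its lowest located minimum. 45.3 kcal/mol at B3LYP-D3(BJ)/def2-SVP, 39.7 kcal/mol at B3LYP-D3(BJ)/def2-TZVP: this step's barrier moves by -5.6 kcal/mol between the two. In its class, 125 steps computed alike, the same change comes to -5.1 kcal/mol in the median and to between -5.6 kcal/mol and -4.6 kcal/mol in eight of ten: this step lies at the lower edge of that span. The barrier at B3LYP-D3(BJ)/def2-SVP with the class's median added came within 0.5 kcal/mol of the barrier at B3LYP-D3(BJ)/def2-TZVP in eight of ten or more of these steps: allow for as much on a next step of the class. This step's own sum, 40.2 kcal/mol, misses its barrier at B3LYP-D3(BJ)/def2-TZVP by 0.5 kcal/mol: within the allowance; without the median added the miss is 5.6 kcal/mol; this step is itself among the 125 steps counted.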